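The question is how high the barrier of the step `N#Cc1cccc([S@@:4]([CH2:7][CH:9]=[CH2:8])=[O:6])c1>>N#Cc1cccc([S:4][O:6][CH2:8][CH:9]=[CH2:7])c1` lies and what its transition state looks like.

The forecaster could see these structures, the bonds that change, the level and the medium, and it could see no number of the calculation. The drawing offers a good deal. In the reactant, S4 carries O6, the aryl ring with its cyano group, and the allyl chain through C7. C9 links C7 to the terminal carbon C8. In the product, O6 stands between S4 and C8. So C7-S4 breaks and C8-O6 forms. C9-C7 rises to a double bond, C8-C9 drops to a single bond, and S4-O6 drops to a single bond. The reacting atoms S4, O6, C8, C9 and C7 make up a ring of five atoms.

As drawn, from left to right, this step is a [2,3]-sigmatropic rearrangement of an allylic sulfoxide or selenoxide (the Mislow-Evans type).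

The forecaster reasoned that all of this would happen in one pericyclic shift around that ring. It thought that the cyano group should have a small net effect on the barrier. The forecaster assumed that the unsubstituted allyl unit would offer no special stabilization at its migrating end. It reasoned that the strong sulfur-oxygen bond would make the reactant the more stable end, so the step should run uphill as drawn. From that direction the forecaster concluded that the transition state should not be especially early. It assumed that the bond changes would be shared fairly evenly, and it pictured the transition state near the middle of the path. Both changing bonds were expected to be partly developed and stretched well beyond a normal single bond. The forecaster inferred the height of the barrier from the weak carbon-sulfur bond, the cyclic array and the uphill direction.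

Now the calculation. For the energies, energies are given in electronic energy at ωB97M-V/def2-TZVP//B3LYP-D3(BJ)/def2-SVP in the gas phase and a barrier is counted from the minimum at the reactant end of the path, unless something else is named. The climb comes out as a 23.4 kcal/mol barrier at ωB97M-V/def2-TZVP//B3LYP-D3(BJ)/def2-SVP in the gas phase, in electronic energy, above the minimum at the reactant end of the path. The blind forecast of 24.0 kcal/mol for the barrier in electronic energy above the minimum at the reactant end of the path at ωB97M-V/def2-TZVP//B3LYP-D3(BJ)/def2-SVP in the gas phase was 0.6 kcal/mol too high, which counts as a hit. The step as a whole comes to a -0.4 kcal/mol reaction energy at ωB97M-V/def2-TZVP//B3LYP-D3(BJ)/def2-SVP in the gas phase, in electronic energy, between the minima at the two ends of the path.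

Next come the two bonds that carry the step. The bond that breaks begins with C7-S4 at 1.90 Å at the reactant end of the path and is stretched to C7-S4 at 2.48 Å at the transition state. The forecast of 2.35 Å for C7-S4 was 0.13 Å too short, which counts as a hit. The bond that forms stands with C8-O6 at 2.13 Å. The forecast of 2.05 Å for C8-O6 was 0.08 Å too short, which counts as a hit. Once the path has run its course, the new bond has C8-O6 at 1.44 Å at the product end of the path.

What remains is the look of the transition state. For this question, the bond orders are of Wiberg's kind, in the IAO basis and the charges are IAO charges, at B3LYP-D3(BJ)/def2-SVP. The two bonds of the drawing carry a C8-O6 bond order of 0.33 at the transition state and a C7-S4 bond order of 0.33. Around the allyl unit the calculation has a C9-C7 bond order of 1.47 and a C8-C9 bond order of 1.49, and the link from sulfur to oxygen keeps an S4-O6 bond order of 1.18. The charge on sulfur goes from 1.04 e on S4 at the reactant end of the path to 0.71 e on S4 at the transition state. Its oxygen partner goes from -0.85 e on O6 at the reactant end of the path to -0.70 e on O6 at the transition state.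

The path runs in one stage, and along the path C7-S4 changes before C8-O6. In terms of progress, C8-O6 has made 33% of its change in bond order at the transition state, and C7-S4 has made 58% of its change in bond order. C7-S4 is further along than C8-O6 at the transition state. By this measure, the bond changes are shared less evenly than the forecaster assumed. The two forming and breaking bonds have made 46% of their change in bond order on average at the transition state. The blind forecast that the transition state would be central holds: this is a central transition state. In solution an allylic sulfoxide is as a rule more stable than its sulfenate, so that rearrangement usually runs slightly uphill.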